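Student: What has to happen to the bonds in `Cl[C:9]#[N+:5][O-:3].C/[CH:7]=[N:1]/c1ccc(Cl)cc1>>C[C@H:7]1[O:3][N:5]=[C:9](Cl)[N:1]1c1ccc(Cl)cc1`?

Tutor: Two bonds have to be made: C9-N1 and O3-C7. The breaking is confined to multiple bonds: C9-N5 is drawn triple on the left and double on the right, and N1-C7 drops to a single bond. The step drawn here, read from left to right, is a 1,3-dipolar cycloaddition of a nitrile oxide to an imine. The nitrile oxide carries a chlorine on C9; C9 is joined to N5, which has the formal positive charge, and N5 is joined to O3, which has the formal negative charge. In the imine, C7 is the carbon end and bears a methyl group and a hydrogen, while N1 is the nitrogen end and bears a para-chlorophenyl ring. The product is one neutral molecule built on a ring of five atoms, in the order O3, N5, C9, N1, C7. In that ring, O3 has two single bonds, and C9 bears the chlorine. N1 has three single bonds, the third to the para-chlorophenyl ring. C7 is a stereocentre, drawn with one configuration.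

The two levels differ in how the energy is computed, not in the structures: the geometries are those of B3LYP-D3(BJ)/def2-SVP; electronic energies in the gas phase are used throughout; a reaction energy is the difference between the separate, relaxed molecules of the two sides. From M06-2X/def2-TZVP to ωB97M-V/def2-TZVP this step's reaction energy goes from -49.5 kcal/mol to -52.7 kcal/mol: the reaction energy shifts by -3.2 kcal/mol. For this class (74 counted steps), the shift has its median at -2.8 kcal/mol; -3.5 kcal/mol to -1.8 kcal/mol holds eight of ten; among those counted, this step lies inside that span. With a further step of this class in hand, take 2.8 kcal/mol off the value at M06-2X/def2-TZVP, and the result estimates that step's reaction energy at ωB97M-V/def2-TZVP, usually to within 1.0 kcal/mol, that span's farthest reach from its median; that margin is on the change of level alone. This step by the rule: -49.5 kcal/mol less 2.8 kcal/mol comes to -52.3 kcal/mol, where ωB97M-V/def2-TZVP gives -52.7 kcal/mol, 0.4 kcal/mol away, inside the margin.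

How often such an estimate holds was counted on some computed cases of the class; for further cases it may hold less often.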